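How high is the barrier for `CC[CH:7]=[N+:8]=[N-:2].CN(C)C(=O)[C:6]#[CH:4]>>CC[C@H:7]1[N:8]=[N:2][CH:4]=[C:6]1C(=O)N(C)C`, and what does that number come to at one level of theory and at the next?

Two bonds have to be made, C7-C6 and N2-C4. Look at the left side of the arrow. C7 is the diazo carbon: it carries the ethyl group and is bonded to N8, and N8 is bonded to the terminal N2. In the other molecule, C4 is the alkyne carbon with the hydrogen, and C6 carries the dimethylamide group. Nothing on the right side is drawn as cut apart: C7-N8 drops to a single bond, and C6-C4, a triple bond on the left, drops to a double bond.

The step drawn here, read from left to right, is a 1,3-dipolar cycloaddition of a diazo compound to an alkyne.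

So C7 and C6 are the pair for one new bond, N2 and C4 the pair for the other. At the saddle point the reacting atoms form a ring of five atoms. That saddle point and the minima on both sides were optimised at B3LYP-D3(BJ)/def2-SVP in the gas phase, and each other level below is a single point on those same structures.

Two questions are open. How high does the saddle point stand over the separated molecules? And what does each other level give for the same structures?

Unless the sentence names something else, read every energy as electronic energy at B3LYP-D3(BJ)/def2-SVP in the gas phase and every barrier as measured from the separated molecules. On that footing the calculation finds a barrier that comes to 5.7 kcal/mol above the separated molecules, in electronic energy at B3LYP-D3(BJ)/def2-SVP in the gas phase. The whole step comes with a -58.7 kcal/mol reaction energy between the separate, relaxed molecules of the two sides, in electronic energy at B3LYP-D3(BJ)/def2-SVP in the gas phase. These two values are the reference for everything below. The structures stay fixed from here on, and only the way of taking the energy changes.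

The next level shares its functional and basis set with the reference and leaves off the dispersion term. What does it give? Single points here yield a barrier that comes to 13.1 kcal/mol above the separated molecules, in electronic energy at B3LYP/def2-SVP//B3LYP-D3(BJ)/def2-SVP in the gas phase. Beside it stands a -50.3 kcal/mol reaction energy between the separate, relaxed molecules of the two sides, in electronic energy at B3LYP/def2-SVP//B3LYP-D3(BJ)/def2-SVP in the gas phase. With B3LYP-D3(BJ)/def2-SVP as the reference, B3LYP/def2-SVP//B3LYP-D3(BJ)/def2-SVP gives a barrier, counted from the separated molecules, that is 7.4 kcal/mol higher, in electronic energy in the gas phase.

Now keep that functional and take another basis set. What then? The saddle point carries a barrier that comes to 11.9 kcal/mol above the separated molecules, in electronic energy at B3LYP/6-31G(d)//B3LYP-D3(BJ)/def2-SVP in the gas phase. Across the step there is a -53.7 kcal/mol reaction energy between the separate, relaxed molecules of the two sides, in electronic energy at B3LYP/6-31G(d)//B3LYP-D3(BJ)/def2-SVP in the gas phase. With B3LYP-D3(BJ)/def2-SVP as the reference, B3LYP/6-31G(d)//B3LYP-D3(BJ)/def2-SVP gives a barrier, counted from the separated molecules, that is 6.2 kcal/mol higher, in electronic energy in the gas phase.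

Next comes a different functional, with the dispersion term and the basis set of the reference. Which values belong to it? This time the structures yield a barrier that comes to 4.8 kcal/mol above the separated molecules, in electronic energy at PBE0-D3(BJ)/def2-SVP//B3LYP-D3(BJ)/def2-SVP in the gas phase. The step as a whole has a -67.4 kcal/mol reaction energy between the separate, relaxed molecules of the two sides, in electronic energy at PBE0-D3(BJ)/def2-SVP//B3LYP-D3(BJ)/def2-SVP in the gas phase. With B3LYP-D3(BJ)/def2-SVP as the reference, PBE0-D3(BJ)/def2-SVP//B3LYP-D3(BJ)/def2-SVP moves the barrier, counted from the separated molecules, by no more than 0.9 kcal/mol, in electronic energy in the gas phase: the two values count as about the same.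

The last level differs from the reference in both functional and basis set. Where do its numbers stand? The saddle point shows a barrier that comes to 11.5 kcal/mol above the separated molecules, in electronic energy at ωB97X-D/def2-TZVP//B3LYP-D3(BJ)/def2-SVP in the gas phase. For the reaction there is a -59.5 kcal/mol reaction energy between the separate, relaxed molecules of the two sides, in electronic energy at ωB97X-D/def2-TZVP//B3LYP-D3(BJ)/def2-SVP in the gas phase. With B3LYP-D3(BJ)/def2-SVP as the reference, ωB97X-D/def2-TZVP//B3LYP-D3(BJ)/def2-SVP gives a barrier, counted from the separated molecules, that is 5.8 kcal/mol higher, in electronic energy in the gas phase.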